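`C[C:6](C)=[CH:2]F.CC(C)[C:9](=[O:5])[O:4][OH:10]>>C[C:6]1(C)[C@@H:2](F)[O:10]1.CC(C)[C:9]([OH:5])=[O:4]`

`C[C:6](C)=[CH:2]F.Clc1ccc([C:9](=[O:5])[O:4][OH:10])cc1>>C[C:6]1(C)[C@H:2](F)[O:10]1.Clc1ccc([C:9]([OH:5])=[O:4])cc1`

Taken from left to right as drawn, the one reaction is an epoxidation of an alkene by a peracid (the Prilezhaev reaction) and so is the other.

The isopropyl member and the 4-chlorophenyl member share one alkene on the left-hand side: C6 carries two methyl groups, C2 carries a fluorine and a hydrogen, and a double bond joins the two. Beside it stands a peracid in each member, with C9 double-bonded to O5 and single-bonded to O4, then O4 joined to O10 and O10 to H10. The right-hand side of each member holds an epoxide and a carboxylic acid. The epoxide is a three-membered ring of two carbons and one oxygen. Its atoms are C6, C2 and O10: C6-O10 and C2-O10 form, and C6-C2 drops to a single bond. The acid has the former H10 on O5: H10-O5 forms, O10-H10 breaks and O10-O4 breaks. At C9, C9-O5 drops to a single bond and O4-C9 rises to a double bond. The one group that is changed is the group on C9: an isopropyl group in the isopropyl member, a 4-chlorophenyl group in the 4-chlorophenyl member. On the left-hand side it sits on C9 of the peracid, on the right-hand side on C9 of the carboxylic acid. C9 is itself an atom whose bonds change, so the group sits directly on one. The epoxide carries neither group.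

A difference of 1.0 kcal/mol or less is too close to call; above that, the lower reaction energy is the more negative or less positive one; a reaction energy is, for both members, the difference between the separate, relaxed molecules of the two sides, left-hand side subtracted from right-hand side; the same structures, those optimised at B3LYP-D3(BJ)/def2-SVP, are used at both levels; only the level changes; the reaction energies stay electronic and in the gas phase.

The isopropyl member has a reaction energy of -55.3 kcal/mol at B3LYP/def2-SVP, the 4-chlorophenyl member one of -56.4 kcal/mol; the difference comes to 1.1 kcal/mol, and the lower value belongs to the 4-chlorophenyl member.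

At B3LYP-D3(BJ)/def2-SVP the reaction energy of the isopropyl member is -55.2 kcal/mol and that of the 4-chlorophenyl member -56.3 kcal/mol; the 4-chlorophenyl member's reaction energy is the lower of the two, by 1.1 kcal/mol.

The difference, the 4-chlorophenyl member's reaction energy less the isopropyl member's, is itself a reaction energy: that of a formal exchange, the 4-chlorophenyl member's reaction run forwards and the isopropyl member's run backwards.

From B3LYP/def2-SVP to B3LYP-D3(BJ)/def2-SVP, +0.1 kcal/mol is the shift of the isopropyl member's reaction energy and +0.1 kcal/mol that of the 4-chlorophenyl member's: the difference stays at -1.1 kcal/mol, the same to the tenth.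

In this class, where 570 pairs of 412 reactions are counted, a reaction energy shifts by 0.1 kcal/mol in the median, a difference by 0.1 kcal/mol (sizes only); eight in ten differences change by 0.2 kcal/mol at most; a lower member is named at B3LYP/def2-SVP in 315 pairs; at B3LYP-D3(BJ)/def2-SVP that member stays lower in 309, gives way in none, and the call is too close in 6; that count includes this pair.

In the case of one more pair from this class, the difference at B3LYP-D3(BJ)/def2-SVP can be put equal to the one at B3LYP/def2-SVP, a rule that is off by 0.2 kcal/mol or less eight times out of ten; the ranking is kept in 309 of 315 ranked pairs; single reaction energies are shifted no more than differences in this class: 0.1 kcal/mol against 0.1 kcal/mol in the median; whether either level is right in itself, these counts do not say.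

In this pair the difference is the same to the tenth at both settings, within the rule's 0.2 kcal/mol; the ranking is the same both times: the 4-chlorophenyl member lies lower at B3LYP/def2-SVP and at B3LYP-D3(BJ)/def2-SVP.

How often such an estimate holds was counted on some computed cases of the class; for further cases it may hold less often.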